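`CC[n:6]1[n:8][c:5](-c2cccc(F)c2)[o:2][c:3]1=O`

C5-O2 and N6-C3 are the two bonds that have to break in `CC[n:6]1[n:8][c:5](-c2cccc(F)c2)[o:2][c:3]1=O>>CC[N-:6][N+:8]#[C:5]c1cccc(F)c1.O=[C:3]=[O:2]`. The step drawn here, read from left to right, is a loss of carbon dioxide from a 1,3,4-oxadiazol-2(3H)-one to a nitrile imine.

The reactant is one five-membered ring, which runs C3, O2, C5, N8, N6 and closes back on C3. C3 is a carbonyl carbon: besides its two ring bonds, to O2 and N6, it carries a double bond to an oxygen outside the ring. C5 carries a phenyl ring with a fluorine at the meta position, and a double bond joins C5 to N8 in the drawing. N6 carries an ethyl group and is bonded to N8 as well as to C3.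

Cutting C5-O2 and N6-C3 opens this ring at two places and divides its five atoms into a pair, C3 and O2, and a chain of three, N6, N8 and C5. Neither product holds a bond between atoms that stand apart in the reactant. The pair, with the carbonyl oxygen still on C3, is the carbon dioxide on the right-hand side: C3-O2 rises to a double bond, and C3 ends with two double bonds to oxygen. The chain is the nitrile imine, an open molecule with the ethyl group at one end, on N6, and the fluorophenyl ring at the other, on C5. C5-N8 is drawn as a triple bond there. N6 bears a formal negative charge and N8 a formal positive charge, and the two cancel over the neutral molecule.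

Electronic energies in the gas phase are used throughout; by reaction energy is meant the difference between the separate, relaxed molecules of the two sides; the geometries come from B3LYP-D3(BJ)/def2-SVP and stay the same at both levels. For this step the calculation gives a reaction energy of 51.8 kcal/mol at M06-2X/def2-TZVP and of 53.5 kcal/mol at ωB97M-V/def2-TZVP: the reaction energy shifts by +1.7 kcal/mol. Among the 111 steps counted for this class, the shift has a median of +2.5 kcal/mol, eight of ten from +1.6 kcal/mol to +3.8 kcal/mol; among those counted, this step lies inside that span. For a further step of this class, the class's rule gives its reaction energy at ωB97M-V/def2-TZVP as the one at M06-2X/def2-TZVP plus 2.5 kcal/mol, with a margin of 1.3 kcal/mol, as far as that span reaches from the median; that margin is on the change of level alone. Applied to this step, the rule turns 51.8 kcal/mol into 54.3 kcal/mol (plus 2.5 kcal/mol); the value computed at ωB97M-V/def2-TZVP is 53.5 kcal/mol; the difference, 0.8 kcal/mol, is inside the margin.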